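`c1cc(ccc1)-c1nnc([c:1]c1/C=C/C(=O)OCCOC)OC[CH:9]=[CH2:3]`

How high is the barrier when the radical carbon C1 bonds to C9 of its own allyl group? Let us put the step on the board: `c1cc(ccc1)-c1nnc([c:1]c1/C=C/C(=O)OCCOC)OC[CH:9]=[CH2:3]>>C(=C\c1c(-c2ccccc2)nnc2OC[C@@H:9]([c:1]12)[CH2:3])/C(OCCOC)=O`. The change drawn is an attack of an aryl radical on an allyl group that closes a five-membered ring.

We read the structures slowly. The reactant has a six-membered ring with two adjacent nitrogens, and C1 is the ring carbon that carries the radical. On one side of C1 stands the ring carbon that carries the allyl group through an oxygen. On the other side stands the ring carbon that carries the unsaturated ester chain, and its neighbour in the ring bears a phenyl group. Which bonds have to change? The bond that forms is C9-C1, and C3-C9 falls to a single bond. The product has a new five-membered ring, fused to the six-membered one, with the oxygen inside it. The radical of the product stands on C3, a methylene end.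

Now the transition state. How close are C9 and C1 there, and how long is C3-C9? The saddle point shows C9-C1 measuring 2.27 Å at the saddle point and a C3-C9 distance of 1.35 Å in the transition structure. We write next to these a C3-C9 distance of 1.32 Å at the reactant end. For the other side of the board we write a C9-C1 distance of 1.52 Å at the path's end and a C3-C9 distance of 1.48 Å at the path's product end.

That brings us back to our opening question, which needs an energy. Both energies and geometries were computed with OrbMol v2, which is a neural network potential. For everything that comes now, barriers count from the starting minimum, in gas-phase free energy (298 K, 1 atm, Grimme's treatment of low modes). For this ring closure the computation yields a 3.2 kcal/mol barrier. And where does the step finish? For the step as a whole we have a reaction energy of -30.4 kcal/mol from the first minimum to the last. A single initial conformer underlies the barrier. The potential approximates ωB97M-V with def2-TZVPD.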